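In `FC(F)c1cccc[n:6]1.Clc1ccc([C:3](=[O:4])[O:5][OH:9])cc1>>FC(F)c1cccc[n+:6]1[O-:9].Clc1ccc([C:3]([OH:4])=[O:5])cc1`, the reacting nitrogen N6 is the ring nitrogen of a pyridine, and the ring carbon next to it carries a difluoromethyl group, whose carbon holds two fluorines and one hydrogen. The step drawn here, read from left to right, is an oxidation of a pyridine at nitrogen to its N-oxide by a peracid. On its other side N6 is bonded to a ring carbon that bears a hydrogen, and N6 itself carries no substituent. The peracid `[O:4]=[C:3]([O:5][OH:9])c1ccc(Cl)cc1` is a benzene ring with a chlorine para to the peroxy acid group. In that group C3 is bonded to the ring, to O4 by a double bond and to O5 by a single bond; O5 is bonded to O9, and O9 holds H9.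

The product side also has two molecules. In the N-oxide `[O-:9][n+:6]1ccccc1C(F)F`, N6 bears a formal plus charge and O9 a formal minus charge, and O9 is bonded to N6 alone. The second product, `O=C(O)c1ccc(Cl)cc1`, is a benzoic acid with the chlorine para to its acid group.

The new bonds are N6-O9 and H9-O4, and the bonds that are gone are O9-O5 and O9-H9. O9 passes from O5 to N6, and H9 passes from O9 to O4. At C3, the bond C3-O4 drops to a single bond, and O5-C3 rises to a double bond. O4 is now the hydroxyl oxygen of the acid group, and O5 is its carbonyl oxygen.

All energies are electronic energies in the gas phase; by reaction energy is meant the difference between the separate, relaxed molecules of the two sides; the geometries come from B3LYP-D3(BJ)/def2-SVP and stay the same at both levels. For this step the calculation gives a reaction energy of -26.1 kcal/mol at B3LYP-D3(BJ)/def2-SVP and of -21.2 kcal/mol at ωB97M-V/def2-TZVP: a shift of +4.9 kcal/mol. In this class, with 58 steps counted, shifts run from +3.8 kcal/mol to +5.0 kcal/mol in eight cases of ten, with a median of +4.1 kcal/mol; among those counted, this step lies inside that span. Given a further step of the class, add 4.1 kcal/mol to its reaction energy at B3LYP-D3(BJ)/def2-SVP to estimate the one at ωB97M-V/def2-TZVP; 0.9 kcal/mol is the margin (how far that span reaches from its median); the margin tells how well the one level can stand in for the other in this class, not how accurate either is. This step by the rule: -26.1 kcal/mol plus 4.1 kcal/mol comes to -22.0 kcal/mol; the value computed at ωB97M-V/def2-TZVP is -21.2 kcal/mol; the difference, 0.8 kcal/mol, is inside the margin.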